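In `CC(=O)[N:5](O)[CH2:7][CH3:1]` the nitrogen N5 carries three groups: a hydroxyl, an acetyl and an ethyl. The ethyl group holds two of the reacting carbons, the methylene carbon C7 on N5 and the methyl carbon C1 on C7, and the hydrogen H7 is one of the two on C7. The step as drawn is `CC(=O)[N:5](O)[CH2:7][CH3:1]>>[H]/[C-:7]=[N+:5](\O)C(C)=O.[CH4:1]`. The bonds that change in this step: a carbon-hydrogen bond forms, a carbon-carbon bond breaks, a carbon-hydrogen bond breaks and a carbon-nitrogen single bond becomes a double bond; the members of its class, steps that start from one molecule, drawn from two public data sets and recomputed here, share this pattern. The sorting looks at the changing bonds and at which of them share an atom, at nothing beyond in the molecule; the members hold up to 10 non-hydrogen atoms.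

One molecule gives two here. C1 starts with three hydrogens and no heavy neighbour but C7, while C7 holds H7, a second hydrogen, C1 and N5. C7-C1 breaks, C7-H7 breaks and C1-H7 forms, so the hydrogen taken from C7 is bound at the carbon cut away from C7. At the saddle point C1, H7 and C7 are the three atoms of a ring, and N5 lies outside it. The small product is methane, `[CH4:1]`, made up of C1, its three hydrogens and H7. In the other product, `[H]/[C-:7]=[N+:5](\O)C(C)=O`, C7-N5 rises to a double bond, C7 bears one hydrogen and a formal negative charge, and N5 bears a formal positive charge.

Measured from the minimum at the reactant end of the path, the two barriers share one level, B3LYP-D3(BJ)/def2-SVP in the gas phase, which also gave geometries and harmonic frequencies; in this class one molecule passes through the saddle point. Zero-point energy is what a molecule's vibrations keep at absolute zero; a barrier takes in its change from starting point to saddle point. This step's barrier goes from 83.8 kcal/mol in electronic energy to 78.2 kcal/mol with zero-point energy: by -5.6 kcal/mol. Among 89 steps of this class the correction runs from -5.6 kcal/mol to -4.2 kcal/mol in four cases of five, with -5.0 kcal/mol as its median; the step told here lies at the lower end of that range. To estimate a further step of this class, take 5.0 kcal/mol off its electronic barrier and expect to be within 0.8 kcal/mol, as for at least four in five counted steps. Tried on this step: 83.8 kcal/mol with 5.0 kcal/mol taken off comes to 78.8 kcal/mol; the calculation gives 78.2 kcal/mol: 0.6 kcal/mol off, inside the margin.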